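Which bonds must be made and broken in `[CH2:5]=[N+:3]=[N-:9].CC/[CH:4]=[CH:7]/C>>CC[C@H:4]1[CH2:5][N:3]=[N:9][C@@H:7]1C`, and what stands at the reacting atoms?

The step drawn here, read from left to right, is a 1,3-dipolar cycloaddition of a diazo compound to an alkene.

C5-C4 forms, and N9-C7 forms. Nothing breaks outright: C5-N3 drops to a single bond, and C4-C7 drops to a single bond. The left side has two molecules. One is diazomethane, a chain of three atoms, with a formal positive charge on N3 and a formal negative charge on N9; C5 is a methylene end bearing two hydrogens. The other is an open-chain alkene drawn trans, with a double bond between C4 and C7: C4 bears an ethyl group and one hydrogen, C7 a methyl group and one hydrogen. The right side has one molecule with no formal charges, a five-membered ring of C4, C5, N3, N9 and C7, with a double bond between N3 and N9. C5 is the ring's methylene, and C4 and C7 are both drawn as stereocentres.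

By reaction energy is meant the difference between the separate, relaxed molecules of the two sides; one set of geometries, optimised at B3LYP-D3(BJ)/def2-SVP, serves both levels; the comparison is of electronic energies in the gas phase.

The reaction energy of this step is -33.6 kcal/mol at B3LYP-D3(BJ)/def2-SVP, -29.6 kcal/mol at B3LYP-D3(BJ)/def2-TZVP: a shift of +4.0 kcal/mol.

Among the 719 steps counted for this class, the shift has its median at +4.7 kcal/mol; +3.8 kcal/mol to +6.3 kcal/mol holds eight of ten; among those counted, this step lies inside that span.

For a further step in this class, the class's rule gives its reaction energy at B3LYP-D3(BJ)/def2-TZVP as the one at B3LYP-D3(BJ)/def2-SVP plus 4.7 kcal/mol, give or take 1.6 kcal/mol, that span's farthest reach from its median; the margin tells how well the one level can stand in for the other in this class, not how accurate either is.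

This step by the rule: -33.6 kcal/mol plus 4.7 kcal/mol comes to -28.9 kcal/mol; the calculation at B3LYP-D3(BJ)/def2-TZVP has -29.6 kcal/mol; 0.7 kcal/mol apart, inside the margin. B3LYP-D3(BJ)/def2-TZVP puts this step's reaction energy too high: on the same geometries ωB97M-V/def2-TZVP gives -39.2 kcal/mol.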